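What happens to the atoms in the step `Clc1ccc([CH:8]=[N+:2]=[N-:5])cc1.FC(F)(F)[C:1]#[CH:4]>>FC(F)(F)[C:1]1=[CH:4][C@H:8](c2ccc(Cl)cc2)[N:2]=[N:5]1`, and how high is its barrier?

Two bonds have to be made, C8-C4 and N5-C1, and no bond has to be broken outright. C8-N2 drops to a single bond, and C4-C1, the triple bond of the drawn alkyne, drops to a double bond. The step is a cycloaddition of a diazo compound to an alkyne, and the structures show which atoms are involved. In the diazo partner the chain runs C8, N2, N5: C8 is doubly bound to N2, and N2 is doubly bound to N5. C8 also carries one hydrogen and a chlorophenyl ring, with the chlorine para to C8. As drawn, N2 bears a formal positive charge and N5 a formal negative charge. In the alkyne, C1 carries the trifluoromethyl group and C4 is the terminal carbon with its hydrogen.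

The product says which end joins which. C8 is bonded to C4, the carbon with the hydrogen, and N5 is bonded to C1, the carbon with the trifluoromethyl group. The ring of the product therefore runs C1, C4, C8, N2, N5 and back to C1. N2 and N5 are drawn doubly bound in the product as well, and the product as drawn has no formal charges. C8 ends with four single bonds, to its hydrogen, the chlorophenyl ring, N2 and C4, and it is a stereocentre. Both new bonds belong to the same step, and at the saddle point the reacting atoms form a ring of five atoms.

Energies are electronic, at B3LYP-D3(BJ)/def2-SVP; the barrier is counted from the complex of the two partners; each number in a solvent rests on single points at the gas-phase geometries and is set against the gas phase; 0.5 kcal/mol or less counts as about the same. The calculation gives this step a barrier of 14.2 kcal/mol in the gas phase. For acetonitrile, the conductor-like model lowers the barrier by 0.7 kcal/mol; SMD lowers it by 0.9 kcal/mol. For toluene, the conductor-like model lowers the barrier by 0.3 kcal/mol; SMD lowers it by 0.5 kcal/mol: both count as about the same as in the gas phase. Between the two solvents in the conductor-like model the barrier differs by 0.4 kcal/mol, which counts as about the same. Charges are IAO charges. The labelled atoms are C8, N2 and N5 of the diazo unit and C1 and C4 of the alkyne, and at them C8-C4 and N5-C1 form, C8-N2 drops to a single bond and C4-C1 drops to a double bond. At the transition state the labelled atoms bear 0.15 e less charge, signs aside, than at the reactant end of the path. In every 100 steps computed alike whose labelled atoms bear over 0.10 e less charge, signs aside, at the transition state, acetonitrile in the conductor-like model lowers the barrier in 31, raises it in 33 and leaves it about the same in 36: this step belongs to the 31 with the lower barrier; in SMD acetonitrile lowers this step's barrier.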